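The forecaster looked at `c1ccc([C:7]([CH:9]=[C:6]=[O:3])=[O:10])cc1.C1CC1[CH:5]=[O:4]>>c1ccc([C:7]2=[CH:9][C:6](=[O:3])[O:4][C@H:5](C3CC3)[O:10]2)cc1`, and it thought of two new bonds closing a six-membered ring. The step drawn here, read from left to right, is a [4+2] cycloaddition of an alpha-oxoketene with a carbonyl compound to a 1,3-dioxin-4-one. Partner A is `[O:3]=[C:6]=[CH:9][C:7](=[O:10])c1ccccc1`, which bears O3, C6, C7, C9 and O10, and partner B is `[O:4]=[CH:5]C1CC1`, which bears O4 and C5.

Follow the chain in partner A with me. O10 is double-bonded to C7, C7 carries the phenyl ring and joins C9, and C9 is double-bonded to C6, which holds O3 by a double bond. In partner B, O4 is double-bonded to C5, and C5 carries the cyclopropyl ring. Which atoms have to meet? O10-C5 forms and C6-O4 forms, so the ring runs through O10, C7, C9, C6, O4 and C5. In the drawing, C7-C9 rises to a double bond, while O10-C7, C9-C6 and C5-O4 each drop to a single bond.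

What should you look at first? The forecaster reasoned that the central ketene carbon C6 would be the strongly electrophilic site. It reasoned that O4 would act as a lone-pair donor, so C6-O4 should be the shorter contact. The forecaster argued that O10 would be a weak nucleophile and that C5 would become electrophilic only as the other bond developed; it expected O10-C5 to stay long. How high should the barrier be? The forecaster thought the ketene would be reactive enough for a modest electronic barrier. It reasoned that bringing two molecules together would cost translational and rotational entropy, so the free-energy barrier should stand above that electronic one. And what would the saddle point look like? The forecaster pictured an early transition state. It expected both forming bonds to stay beyond their final lengths and the ketene to still look like itself.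

Now turn to the calculation, and begin with the geometry. The saddle point has an O10-C5 distance of 2.35 Å at the transition state. The forecast of 2.35 Å for O10-C5 is exactly the calculated value and counts as a hit. The other forming bond shows a C6-O4 distance of 2.00 Å. The forecast of 1.85 Å for C6-O4 is 0.15 Å shorter than the calculated value and counts as a hit. Where do these two bonds end up? The path ends with an O10-C5 distance of 1.43 Å at the product end of the path and a C6-O4 distance of 1.38 Å.

How far have the bonds come at the saddle point? By bond order is meant the Wiberg bond order in the IAO basis, by charge the IAO charge, at B3LYP-D3(BJ)/def2-SVP. For the forming bonds you get a bond order of 0.09 for O10-C5 at the transition state and a bond order of 0.26 for C6-O4. Inside partner A, the optimised structure has a bond order of 2.01 for O3-C6, a bond order of 1.47 for C9-C6 and a bond order of 1.17 for C7-C9. O10-C5 has covered 10% of the way to its product bond order, and C6-O4 has covered 26% of the way to its product bond order. The two forming bonds have made 18% of their change in bond order on average. The step carries a synchronicity of 0.54 at the transition state. The blind forecast that the transition state would be early holds: this is an early transition state.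

How much charge passes between the partners? Partner A has taken up 0.14 e of charge at the transition state, and partner B has given up 0.14 e of charge at the transition state.

What does it cost to reach this shape? Before you read any energy, note the convention: barriers are counted from the separated molecules; unless something else is named they are given in free energy (low modes after Grimme, 1 M), in the gas phase, at PBE0-D3(BJ)/def2-TZVP//B3LYP-D3(BJ)/def2-SVP. The bill opens with 14.0 kcal/mol of electronic energy to distort partner A into its transition-state shape at B3LYP-D3(BJ)/def2-SVP in the gas phase. Next comes 1.8 kcal/mol of electronic energy to distort partner B into its transition-state shape at B3LYP-D3(BJ)/def2-SVP in the gas phase. Against these stands an electronic interaction energy of -17.8 kcal/mol between the two distorted partners at the transition state at B3LYP-D3(BJ)/def2-SVP in the gas phase.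

What about the two ends of the path? The step as drawn comes with a reaction energy of -15.6 kcal/mol in free energy (low modes after Grimme, 1 M) between the separate, relaxed molecules of the two sides at PBE0-D3(BJ)/def2-TZVP//B3LYP-D3(BJ)/def2-SVP in the gas phase.

So how high is the climb? The barrier in free energy (low modes after Grimme, 1 M) above the separated molecules in the gas phase, always with the saddle point and the minima on both sides as optimised at B3LYP-D3(BJ)/def2-SVP, comes to 11.4 kcal/mol at B3LYP-D3(BJ)/def2-SVP, 11.7 kcal/mol at B3LYP-D3(BJ)/6-31G(d), 14.7 kcal/mol at ωB97X-D/def2-SVP, 17.9 kcal/mol at ωB97X-D/def2-TZVP and 14.3 kcal/mol at PBE0-D3(BJ)/def2-TZVP. The blind forecast of 21.0 kcal/mol for the barrier in free energy (low modes after Grimme, 1 M) above the separated molecules at PBE0-D3(BJ)/def2-TZVP//B3LYP-D3(BJ)/def2-SVP in the gas phase lies 6.7 kcal/mol over the calculated value.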